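`[H]/[N:1]=[C:9](/C)C(=C)[CH:5](N)[OH:6]`

Six atoms carry every change in this step, and at the saddle point they close into a ring: N1, C9, H5, C5, O6 and H6. What has to be known before any energy is asked for? Which atoms are bonded, and which bonds must change. The reactant is `[H]/[N:1]=[C:9](/C)C(=C)[CH:5](N)[OH:6]`. C5 bears an amino group, the hydrogen H5 and the hydroxyl oxygen O6, which holds H6. C9 is the imine carbon, doubly bonded to N1 and carrying a methyl group. Between C5 and C9 stands a carbon with a methylene end, and that carbon takes no part in the ring. The product is `C=C([CH:9](C)[NH2:1])[C:5](N)=[O:6]`.

Reading one structure against the other gives the list. C5-H5 breaks and C9-H5 forms. O6-H6 breaks and N1-H6 forms. C5-O6 rises to a double bond, and C9-N1 drops to a single bond. Two hydrogens thus leave one end of the molecule and arrive at the other, and an amide and an amine stand where a hemiaminal and an imine stood.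

How high is the saddle point of such a double transfer, and how does the answer depend on the level at which it is asked? A convention is needed at this point: unless something else is named, an energy here is an electronic energy at B3LYP-D3(BJ)/def2-SVP in the gas phase, and a barrier is counted from the minimum at the reactant end of the path. The geometries of the saddle point and of the minima on both sides were optimised at B3LYP-D3(BJ)/def2-SVP, and each other level is a single point on them.

What does each level give for the barrier? In the calculation, on the geometries optimised at B3LYP-D3(BJ)/def2-SVP, the saddle point's and those of the minima on both sides, the barrier in electronic energy above the minimum at the reactant end of the path in the gas phase comes to 58.7 kcal/mol at B3LYP-D3(BJ)/def2-SVP, 59.8 kcal/mol at B3LYP/def2-SVP, 66.1 kcal/mol at M06-2X/def2-TZVP and 65.2 kcal/mol at ωB97M-V/def2-TZVP.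

What does the reaction release at the geometry's own level, and at the others? The computed answer starts with a reaction energy in electronic energy between the minima at the two ends of the path at B3LYP-D3(BJ)/def2-SVP in the gas phase that comes to -29.6 kcal/mol. With the dispersion term left out there is a reaction energy in electronic energy between the minima at the two ends of the path at B3LYP/def2-SVP//B3LYP-D3(BJ)/def2-SVP in the gas phase that comes to -29.4 kcal/mol. The third level yields a reaction energy in electronic energy between the minima at the two ends of the path at M06-2X/def2-TZVP//B3LYP-D3(BJ)/def2-SVP in the gas phase that comes to -25.9 kcal/mol. The fourth yields a reaction energy in electronic energy between the minima at the two ends of the path at ωB97M-V/def2-TZVP//B3LYP-D3(BJ)/def2-SVP in the gas phase that comes to -26.7 kcal/mol.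

How large is each shift of the barrier against the geometry's own level? For the dispersion term, at B3LYP-D3(BJ)/def2-SVP, in electronic energy, the D3(BJ) dispersion term lowers the barrier, counted from the minimum at the reactant end of the path, by 1.1 kcal/mol. Next, in electronic energy in the gas phase, the change from B3LYP-D3(BJ)/def2-SVP to M06-2X/def2-TZVP//B3LYP-D3(BJ)/def2-SVP raises the barrier, counted from the minimum at the reactant end of the path, by 7.4 kcal/mol. Finally, in electronic energy in the gas phase, the change from B3LYP-D3(BJ)/def2-SVP to ωB97M-V/def2-TZVP//B3LYP-D3(BJ)/def2-SVP raises the barrier, counted from the minimum at the reactant end of the path, by 6.5 kcal/mol.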